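`[CH:5]#[N+:8][NH-:9].CCOC(=O)[C:2]1=[CH:6]CCCC1`

Notes to self, starting from the drawing. The ester group sits right on C2, C6 carries one hydrogen, and these two atoms are the ends of the ring double bond in `CCOC(=O)C1=CCCCC1`, a six-membered ring. The other partner, `[CH:5]#[N+:8][NH-:9]`, is a chain of three atoms: C5 with one hydrogen, N8 with the positive charge, N9 with one hydrogen and the negative charge. The whole step as drawn: `[CH:5]#[N+:8][NH-:9].CCOC(=O)[C:2]1=[CH:6]CCCC1>>CCOC(=O)[C@@:2]12CCCC[C@@H:6]1[CH:5]=[N:8][NH:9]2`.

As drawn, from left to right, this step is a 1,3-dipolar cycloaddition of a nitrile imine to an alkene.

Two new bonds form, C5-C6 and N9-C2, and C6-C2 drops to a single bond. C5-N8 is drawn triple on the left and double on the right. A five-membered ring closes onto the six-membered one, giving `CCOC(=O)[C@@:2]12CCCC[C@@H:6]1[CH:5]=[N:8][NH:9]2`, where C2 holds the ester group and has no hydrogen. This path is the s-cis one, with the carbonyl oxygen on the same side of its bond to C2 as the double bond C6-C2.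

The forecaster reasoned that the ester group would lower the acceptor orbital of the alkene and so speed the step. It thought that C2 would resist, with three substituents on it and a fully substituted carbon to become. The forecaster judged the dipole very reactive, with hydrogens alone on its two ends. The barrier should come from weighing the ester against the resistance at C2. The forecaster expected the step to release energy. A high-energy dipole and an alkene pi bond would be traded for two strong new bonds. The new fused ring and the load on C2 should give some of that back.

Now the height of the climb. Unless the sentence names something else, read every energy as electronic energy at ωB97M-V/def2-TZVP on geometries from B3LYP-D3(BJ)/def2-SVP in the gas phase and every barrier as measured from the separated molecules. The step has a 7.1 kcal/mol barrier in electronic energy above the separated molecules at ωB97M-V/def2-TZVP//B3LYP-D3(BJ)/def2-SVP in the gas phase. The blind forecast of 12.0 kcal/mol for the barrier in electronic energy above the separated molecules at ωB97M-V/def2-TZVP//B3LYP-D3(BJ)/def2-SVP in the gas phase was 4.9 kcal/mol too high.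

Next, what the choice of level does to that number. Keeping the geometries and changing the level, the barrier in electronic energy above the separated molecules in the gas phase, always with the saddle point and the minima on both sides as optimised at B3LYP-D3(BJ)/def2-SVP, comes to 3.0 kcal/mol at B3LYP-D3(BJ)/def2-SVP, 6.1 kcal/mol at M06-2X/6-311+G(d,p), 4.5 kcal/mol at M06-2X/6-31G(d), 8.5 kcal/mol at M06-2X/def2-TZVP and 7.1 kcal/mol at ωB97M-V/def2-TZVP.

Each shift against the geometries' own level gets its own line here. With B3LYP-D3(BJ)/def2-SVP as the reference, M06-2X/6-31G(d)//B3LYP-D3(BJ)/def2-SVP gives a barrier, counted from the separated molecules, that is 1.5 kcal/mol higher, in electronic energy in the gas phase. Next, with B3LYP-D3(BJ)/def2-SVP as the reference, M06-2X/6-311+G(d,p)//B3LYP-D3(BJ)/def2-SVP gives a barrier, counted from the separated molecules, that is 3.1 kcal/mol higher, in electronic energy in the gas phase. And with B3LYP-D3(BJ)/def2-SVP as the reference, M06-2X/def2-TZVP//B3LYP-D3(BJ)/def2-SVP gives a barrier, counted from the separated molecules, that is 5.5 kcal/mol higher, in electronic energy in the gas phase.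

Last for the barrier, four more shifts, one at a time. Going from the gas phase to a conductor-like polarizable continuum model of toluene at B3LYP-D3(BJ)/def2-SVP, in electronic energy, moves the barrier, counted from the separated molecules, by 0.9 kcal/mol: the two values count as about the same. Then going from the gas phase to the SMD (solvation model based on density) continuum model of toluene at B3LYP-D3(BJ)/def2-SVP, in electronic energy, moves the barrier, counted from the separated molecules, by 0.6 kcal/mol: the two values count as about the same. For the other medium, going from the gas phase to a conductor-like polarizable continuum model of acetonitrile at B3LYP-D3(BJ)/def2-SVP, in electronic energy, raises the barrier, counted from the separated molecules, by 1.5 kcal/mol. And going from the gas phase to the SMD (solvation model based on density) continuum model of acetonitrile at B3LYP-D3(BJ)/def2-SVP, in electronic energy, moves the barrier, counted from the separated molecules, by 0.9 kcal/mol: the two values count as about the same.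

That leaves where the step ends up. The calculation gives a -59.7 kcal/mol reaction energy in electronic energy between the minima at the two ends of the path at ωB97M-V/def2-TZVP//B3LYP-D3(BJ)/def2-SVP in the gas phase. The path also carries a -50.1 kcal/mol reaction energy in electronic energy between the minima at the two ends of the path at B3LYP-D3(BJ)/def2-SVP in the gas phase. The two sides show a -66.0 kcal/mol reaction energy in electronic energy between the separate, relaxed molecules of the two sides at ωB97M-V/def2-TZVP//B3LYP-D3(BJ)/def2-SVP in the gas phase. The blind forecast of -52.0 kcal/mol for the reaction energy in electronic energy between the separate, relaxed molecules of the two sides at ωB97M-V/def2-TZVP//B3LYP-D3(BJ)/def2-SVP in the gas phase was 14.0 kcal/mol too high.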